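`O=C(C(F)(F)F)/[CH:7]=[CH:5]/[CH:4]=[CH:2]/CCC[CH:6]=[CH2:8]`

The bonds to be made are C2-C6 and C7-C8, in `O=C(C(F)(F)F)/[CH:7]=[CH:5]/[CH:4]=[CH:2]/CCC[CH:6]=[CH2:8]>>O=C(C(F)(F)F)[C@@H:7]1[CH2:8][C@H:6]2CCC[C@@H:2]2[CH:4]=[CH:5]1`. As drawn, from left to right, this step is an intramolecular Diels-Alder reaction. The reactant is a single open carbon chain. At one end stands a ketone, whose carbonyl carbon bears the trifluoromethyl group and is bonded to C7. From C7 runs a conjugated diene, with the double bonds C5-C7 and C2-C4 joined through the single bond C4-C5, both double bonds drawn E. Each of these four diene carbons carries one hydrogen. C2 also carries a tether of three methylene groups, and the tether ends at C6, which is double-bonded to the methylene end C8.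

The product is a bicyclic ketone. C2-C6 closes a five-membered ring, made up of C2, C6 and the three methylene groups of the tether. C7-C8 closes a six-membered ring that runs through C2, C4, C5, C7, C8 and C6. The two rings share the bond C2-C6. C5-C7, C2-C4 and C6-C8 each drop to a single bond, and C4-C5 rises to a double bond, which is the one double bond of the six-membered ring. C8 is now a ring methylene group, lying between C6 and C7. C2, C6 and C7 are stereocentres, each drawn with a defined configuration and each bearing one hydrogen.

By reaction energy is meant the difference between the reactant and the product, each at its lowest located minimum; the energies are electronic, in the gas phase; both levels are run on one set of geometries, from B3LYP-D3(BJ)/def2-SVP. For this step the calculation gives a reaction energy of -26.7 kcal/mol at M06-2X/def2-TZVP and of -30.3 kcal/mol at ωB97M-V/def2-TZVP; the shift is -3.6 kcal/mol. Among the 360 steps counted for this class, the shift has its median at -3.2 kcal/mol; -4.0 kcal/mol to -2.5 kcal/mol holds eight of ten; among those counted, this step lies inside that span. On a further step of the class, its reaction energy at M06-2X/def2-TZVP less 3.2 kcal/mol stands for the one at ωB97M-V/def2-TZVP; 0.8 kcal/mol is the margin, as far as that span reaches from the median; what the margin covers is the shift's spread among the counted steps, not the error of either level. Worked on this step, -26.7 kcal/mol less 3.2 kcal/mol makes -29.9 kcal/mol, against -30.3 kcal/mol at ωB97M-V/def2-TZVP; the two values lie 0.4 kcal/mol apart, inside the margin.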